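`Br[C:1]([CH:8]=[CH2:2])=[CH2:6].O=C1C=C(Cl)C(=O)[CH:9]=[CH:5]1`

I start with the bonds. C2-C5 forms. C6-C9 forms. Those are the two new bonds, and they join the ends of one molecule to two neighbouring carbons of the other.

The diene is `Br[C:1]([CH:8]=[CH2:2])=[CH2:6]`. It carries bromine on C1, and its chain runs C2, C8, C1, C6. The partner is `O=C1C=C(Cl)C(=O)[CH:9]=[CH:5]1`, a six-membered ring with two carbonyl groups and one chlorine. C5 and C9 are the ring carbons that bear hydrogen and share a double bond; the chlorine stands on the other carbon-carbon double bond of that ring.

Now the bookkeeping inside each molecule. C2-C8 drops to a single bond. C1-C6 drops to a single bond. C5-C9 drops to a single bond. C8-C1 rises to a double bond. That leaves `O=C1C=C(Cl)C(=O)[C@@H:9]2[CH2:6][C:1](Br)=[CH:8][CH2:2][C@H:5]12`, where a new six-membered ring is fused to the old one and bromine still stands on C1.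

At the saddle point the reacting atoms C2, C8, C1, C6, C9 and C5 form a ring of six atoms, and the approach is endo. The saddle point and the minima on both sides were optimised at B3LYP-D3(BJ)/def2-SVP; every other level is a single point on those geometries.

What is open? How high is the barrier at the geometry's own level? What does each other level give for it? What is the reaction energy at each level?

I fix the convention once: unless something else is named, an energy here is an electronic energy at B3LYP-D3(BJ)/def2-SVP in the gas phase, and a barrier is counted from the separated molecules.

For the barriers I take the levels in turn: the barrier in electronic energy above the separated molecules in the gas phase, always with the saddle point and the minima on both sides as optimised at B3LYP-D3(BJ)/def2-SVP, comes to 5.8 kcal/mol at B3LYP-D3(BJ)/def2-SVP, 9.9 kcal/mol at B3LYP-D3(BJ)/def2-TZVP, 9.5 kcal/mol at M06-2X/6-31G(d) and 14.6 kcal/mol at ωB97X-D/def2-TZVP.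

Then the reaction energies. At the geometry's own level I find a reaction energy in electronic energy between the separate, relaxed molecules of the two sides at B3LYP-D3(BJ)/def2-SVP in the gas phase that comes to -44.7 kcal/mol. Next comes a reaction energy in electronic energy between the separate, relaxed molecules of the two sides at B3LYP-D3(BJ)/def2-TZVP//B3LYP-D3(BJ)/def2-SVP in the gas phase that comes to -36.6 kcal/mol. After that stands a reaction energy in electronic energy between the separate, relaxed molecules of the two sides at M06-2X/6-31G(d)//B3LYP-D3(BJ)/def2-SVP in the gas phase that comes to -49.9 kcal/mol. The fourth entry is a reaction energy in electronic energy between the separate, relaxed molecules of the two sides at ωB97X-D/def2-TZVP//B3LYP-D3(BJ)/def2-SVP in the gas phase that comes to -45.7 kcal/mol.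

Now the shifts against the geometry's own level, in the same order. In electronic energy in the gas phase, the change from B3LYP-D3(BJ)/def2-SVP to B3LYP-D3(BJ)/def2-TZVP//B3LYP-D3(BJ)/def2-SVP raises the barrier, counted from the separated molecules, by 4.1 kcal/mol. In electronic energy in the gas phase, the change from B3LYP-D3(BJ)/def2-SVP to M06-2X/6-31G(d)//B3LYP-D3(BJ)/def2-SVP raises the barrier, counted from the separated molecules, by 3.7 kcal/mol. In electronic energy in the gas phase, the change from B3LYP-D3(BJ)/def2-SVP to ωB97X-D/def2-TZVP//B3LYP-D3(BJ)/def2-SVP raises the barrier, counted from the separated molecules, by 8.7 kcal/mol.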